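`C1COC([CH2:4][OH:1])O1.CC/[CH:9]=[N:8]/C>>C1COC([CH:4]=[O:1])O1.CC[CH2:9][NH:8]C`

`C1CC1[CH2:4][OH:1].CC/[CH:9]=[N:8]/C>>C1CC1[CH:4]=[O:1].CC[CH2:9][NH:8]C`

Taken from left to right as drawn, the one reaction is an uncatalysed transfer of two hydrogens from an alcohol to an imine and so is the other.

The single change between the two structures is the group on C4: a 1,3-dioxolan-2-yl group, a five-membered ring with two oxygen atoms, in the 1,3-dioxolan-2-yl member, and a cyclopropyl group, a three-membered carbon ring, in the cyclopropyl member. The left-hand side of each reaction holds the alcohol, in which C4 carries O1, H4 and the group and O1 carries H1, and the imine, with C9 bonded to N8. The right-hand side of each holds an aldehyde, with C4 as its carbonyl carbon, and a secondary amine, the same one in both members. Two bonds stand on the right-hand side that the left-hand side lacks: H4-C9 and H1-N8. Two bonds of the left-hand side are gone: H4-C4 and O1-H1. C4-O1 rises to a double bond, and C9-N8 drops to a single bond. In both members a ring carbon of the group is bonded directly to C4, on the left-hand side and on the right-hand side alike, so the group sits on an atom whose bonds change. On both sides it stands in a separate molecule from C9 and N8.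

The reaction energies compared are electronic ones, for the gas phase; either member's reaction energy is a difference between the separate, relaxed molecules of the two sides: right-hand side less left-hand side; at neither level is a structure relaxed again: reactants and products stand as optimised at B3LYP-D3(BJ)/def2-SVP; lower means further towards the negative; at 1.0 kcal/mol or less apart, two reaction energies are too close to call.

The reaction energies at M06-2X/def2-TZVP are 5.0 kcal/mol (the 1,3-dioxolan-2-yl member) and -4.6 kcal/mol (the cyclopropyl member); the difference comes to 9.6 kcal/mol, and the lower value belongs to the cyclopropyl member.

At ωB97M-V/def2-TZVP, 3.6 kcal/mol is computed as the reaction energy of the 1,3-dioxolan-2-yl member, -5.6 kcal/mol as that of the cyclopropyl member; the two differ by 9.2 kcal/mol, with the cyclopropyl member the lower.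

The cyclopropyl member's reaction energy less the 1,3-dioxolan-2-yl member's equals the energy of an exchange on paper, in which the cyclopropyl member's reaction runs forwards and the 1,3-dioxolan-2-yl member's backwards.

As the level changes, the 1,3-dioxolan-2-yl member's reaction energy shifts by -1.4 kcal/mol, the cyclopropyl member's by -1.0 kcal/mol; the difference was -9.6 kcal/mol and becomes -9.2 kcal/mol: a change of 0.4 kcal/mol.

For this class the count runs over 166 pairs, which draw on 154 reactions: by size, reaction energies shift by 1.2 kcal/mol in the median and differences change by 0.2 kcal/mol; eight in ten differences change by no more than 0.3 kcal/mol; for the 117 pairs that can be ranked at M06-2X/def2-TZVP, the ranking at ωB97M-V/def2-TZVP is the same in 114, reversed in none and too close to call in 3; this pair was itself counted.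

Looking ahead to the next pair of this class, take the difference as it stands at M06-2X/def2-TZVP and use that value at ωB97M-V/def2-TZVP: eight pairs out of ten stay within 0.3 kcal/mol; the ranking is kept in 114 of 117 ranked pairs; the 0.2 kcal/mol of a difference compares with 1.2 kcal/mol for a reaction energy on its own: at least double; agreement between the two settings is counted; the accuracy of either level is a separate matter.

This pair: a change of 0.4 kcal/mol in the difference, outside the 0.3 kcal/mol that covers eight pairs in ten; at M06-2X/def2-TZVP as at ωB97M-V/def2-TZVP, the lower reaction energy belongs to the cyclopropyl member.

How often such an estimate holds was counted on some computed cases of the class; for further cases it may hold less often.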